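The forecaster saw `C[O:7][C:1]Cc1cccc(F)c1.C[SiH3:4]>>C[O:7][C@@H:1](Cc1cccc(F)c1)[SiH2:4]C` and reasoned that the vacant orbital on C1 would seek the hydridic hydrogen on silicon. As drawn, from left to right, this step is an insertion of a singlet carbene into the Si-H bond of a hydrosilane. Partner A is `C[O:7][C:1]Cc1cccc(F)c1`, which bears C1 and O7, and partner B is `C[SiH3:4]`, which bears Si4 and H4. As drawn, C1 carries O7 of a methoxy group and the methylene carbon of a benzyl group, whose six-membered ring bears fluorine at a meta position. Si4 carries a methyl group, H4 and two further hydrogens. H4 moves from Si4 to C1, so C1-Si4 and C1-H4 form while Si4-H4 breaks. C1 thus passes from two substituents in partner A to four in the product: O7, the methylene carbon, Si4 and H4.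

The forecaster reasoned that a lone pair on O7 would feed the empty orbital on C1. It argued that this donation should make the carbene less electrophilic and should raise the barrier. The forecaster judged that the weak, polarisable silicon-hydrogen bond should still keep the barrier in check. The forecaster expected a large release of energy because a strong carbon-hydrogen bond and a carbon-silicon bond would replace the silicon-hydrogen bond. It reasoned that a strongly downhill step with a hydride-like approach should have an early transition state. The forecaster pictured H4 bridging C1 and Si4 in a three-centre arrangement. It expected C1-H4 to be still long at that point. It reasoned that C1-Si4 would be the longer of the two.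

The calculation takes up these questions in turn. What follows is electronic energy with zero-point energy at ωB97M-V/def2-TZVP on geometries from B3LYP-D3(BJ)/def2-SVP in the gas phase wherever nothing else is named, with each barrier counted from the separated molecules. The path runs in one stage. Between the two ends of the step stands a -66.9 kcal/mol reaction energy in electronic energy with zero-point energy between the separate, relaxed molecules of the two sides at ωB97M-V/def2-TZVP//B3LYP-D3(BJ)/def2-SVP in the gas phase. For the climb, the calculation gives a 3.9 kcal/mol barrier in electronic energy with zero-point energy above the complex of the two partners at ωB97M-V/def2-TZVP//B3LYP-D3(BJ)/def2-SVP in the gas phase. The step also carries a -0.6 kcal/mol barrier in electronic energy with zero-point energy above the separated molecules at ωB97M-V/def2-TZVP//B3LYP-D3(BJ)/def2-SVP in the gas phase. The blind forecast of 7.0 kcal/mol for the barrier in electronic energy with zero-point energy above the separated molecules at ωB97M-V/def2-TZVP//B3LYP-D3(BJ)/def2-SVP in the gas phase lies 7.6 kcal/mol over the calculated value. The minus sign means that the saddle point lies below the separated molecules, which first bind to a complex 4.5 kcal/mol below them.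

What does it cost to bring the two partners into shape? The electronic distortion energy of partner A at B3LYP-D3(BJ)/def2-SVP in the gas phase, 1.7 kcal/mol, is smaller than that of partner B, 6.7 kcal/mol. Against that stands an electronic interaction energy of -12.8 kcal/mol between the two distorted partners at the transition state at B3LYP-D3(BJ)/def2-SVP in the gas phase. Among the frontier orbitals, the gap from the HOMO of partner A to the LUMO of partner B at B3LYP-D3(BJ)/def2-SVP, 6.5 eV, is smaller than the gap from the HOMO of partner B to the LUMO of partner A at B3LYP-D3(BJ)/def2-SVP, 7.7 eV.

Now the geometry of the saddle point. The optimised structure has C1-Si4 at 2.33 Å at the transition state. The forecast of 2.55 Å for C1-Si4 is 0.22 Å longer than the calculated value. For the bond from carbon to the migrating hydrogen, the structure has C1-H4 at 2.06 Å. The forecast of 1.65 Å for C1-H4 is 0.41 Å shorter than the calculated value. The bond that breaks shows Si4-H4 at 1.53 Å, set beside Si4-H4 at 1.50 Å at the reactant end of the path.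

How far have the bonds come? Bond orders are Wiberg bond orders in the IAO basis, at B3LYP-D3(BJ)/def2-SVP. The calculation finds a bond order of 0.33 for C1-Si4 at the transition state, a bond order of 0.14 for C1-H4 and a bond order of 0.77 for Si4-H4. On the oxygen side stands a bond order of 1.39 for O7-C1. C1-Si4 stands at 38% of its change in bond order, while C1-H4 stands at 15% of its change in bond order. Si4-H4 stands at 19% of its change in bond order. The three forming and breaking bonds have made 24% of their change in bond order on average. The blind forecast that the transition state would be early holds: the transition state is early.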